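Which groups sit on the atoms that react? The open chain `[CH2:5]=[CH:4]/[CH:2]=[C:3](\[CH:6]=[CH2:7])OC(F)(F)F` carries one substituent, a trifluoromethoxy group, and it stands on C3, joined there through its oxygen. C3 is an inner carbon of the chain. The other five chain carbons bear hydrogen alone: C2, C4 and C6 one each, and the methylene ends C5 and C7 two each.

What does the step make of this chain? The reaction as drawn is `FC(F)(F)O/[C:3](=[CH:2]/[CH:4]=[CH2:5])[CH:6]=[CH2:7]>>FC(F)(F)O[C:3]1=[CH:6][CH2:7][CH2:5][CH:4]=[CH:2]1`. The product `FC(F)(F)OC1=CCCC=C1` is a ring of six carbons with two double bonds, and it is an isomer of the open chain: no atom is gained or lost.

As drawn, from left to right, this step is a 6 pi electrocyclic ring closure.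

How are the carbons of the chain linked at the start? Read from one end to the other, they run C5, C4, C2, C3, C6, C7. Three double bonds stand in that line, C5-C4, C2-C3 and C6-C7, and the single bonds C4-C2 and C3-C6 join them.

Which bonds change? C5-C7 forms. This new bond joins the two methylene ends, so the chain closes on itself. It is the one new bond of the step, and no bond breaks. C4-C2 rises to a double bond. C3-C6 rises to a double bond. C5-C4, C2-C3 and C6-C7 each drop to a single bond. The three double bonds of the chain have thus become two double bonds and one new single bond.

What does the ring look like in the end? The two double bonds of the ring, C4-C2 and C3-C6, are joined through C2-C3. C5 and C7 are the two methylene carbons of the ring, bonded to each other.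

Where does the group stand in all this? The oxygen stays on C3 from start to end, and C3 carries its double bond to C6 in the product, where it carried one to C2 in the open chain. So the group sits on a carbon of a double bond on both sides of the arrow. C3 lies two bonds from C7 and three bonds from C5, so the two ends of the chain differ as drawn.

At B3LYP-D3(BJ)/def2-SVP in the gas phase: electronic energies, counted from the minimum at the reactant end of the path; a bond's progress is the share made of its change in Wiberg bond order between the path's two ends.

The barrier comes to 18.2 kcal/mol, the reaction energy to -25.9 kcal/mol.

The saddle point in numbers: C5-C7 2.27 Å (bond order 0.42).

The forming bond has come 41% of its way at the saddle point; the 174 steps of its class computed alike show a median of 40%, eight of ten between 37% and 41%: this step lies at the upper edge of that span, within a point of its end.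

Of these steps the half with a reaction energy of -22.7 kcal/mol or under has its saddle points at a median of 41%, the other half at 39%: 2 points apart, the more downhill half the further along, but step by step the tie is weak (a correlation of -0.45 between reaction energy and progress; short of -0.50): in this class the two halves do not part clearly; this step is of the more downhill half.

Three classes computed alike, in the order of their median reaction energies, each with that median and with the median of how far the bonds have come at its saddle points: a diimide reduction of an alkyne, 67 steps: -89.5 kcal/mol, 15%; this step's class, 174 steps: -22.7 kcal/mol, 40%; an ester pyrolysis (syn elimination of an acid from a carboxylic or carbonic ester), 54 steps: +9.6 kcal/mol, 53%.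

In this step's class the bonds have come within 3 points of the class's median in eight of ten or more of the steps: so much to allow for on a next step of the class.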